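At the reactant end of the path two separate molecules lie side by side: `[CH:6]#[N+:7][NH-:8]` and `CC(C)[C:3](C)=[CH2:2]`. One partner is a chain of three heavy atoms, C6, N7 and N8. As drawn, N7 bears a formal positive charge and N8 a formal negative one, and each end of the chain carries one hydrogen. The other partner is an alkene. Its C2 is a plain methylene end, while C3 holds a methyl group and an isopropyl group.

The product is `CC(C)[C@:3]1(C)[CH:6]=[N:7][NH:8][CH2:2]1`, a ring of five atoms. Reading it against the reactants tells which bonds have to change. C6-C3 forms, and N8-C2 forms. C6-N7, drawn triple in the reactant, drops to a double bond. C3-C2, the double bond of the alkene, drops to a single bond. In the product C3 has four carbon neighbours, and N8 keeps its hydrogen.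

Three things are open. How high is the climb? Where on the way does the top lie? And do the two new bonds close in one go, or does the path have separate parts?

Two conventions come in at this place. On the bonding, bond orders are Wiberg bond orders in the IAO basis and charges are IAO charges. On the energies, unless something else is named, an energy here is an electronic energy at B3LYP-D3(BJ)/def2-SVP in the gas phase, and a barrier is counted from the complex of the two partners.

What is there to look at near the start of the stretch? The two gaps that will become ring bonds, from C6 to C3 and from N8 to C2. In the calculation, 2% into the stretch of the path in which the bonds change, the electronic energy at B3LYP-D3(BJ)/def2-SVP in the gas phase stands at 9.1 kcal/mol above the complex of the two partners; C6-C3 is 2.67 Å long (bond order 0.06), N8-C2 is 2.67 Å long (0.06).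

Where is the top of the path? The same two gaps are the thing to watch there. According to the computed path, 33% into that stretch the energy stands at 14.0 kcal/mol; C6-C3 is 2.30 Å long (bond order 0.26), N8-C2 is 2.40 Å long (0.24). As for its place among the bond changes, judged by how far the bond changes have come, the transition state is early.

How high is the climb, then? The path's own level gives a 14.0 kcal/mol barrier in electronic energy above the complex of the two partners at B3LYP-D3(BJ)/def2-SVP in the gas phase. A second level, applied to the same geometries, yields a 15.1 kcal/mol barrier in electronic energy above the complex of the two partners at ωB97M-V/def2-TZVP//B3LYP-D3(BJ)/def2-SVP in the gas phase.

Does the ring close in one go? On the shape of the path, along the path the bonds change in one stage. For each of the two new bonds the calculation also marks a midpoint: C6-C3 reaches half of its change at 49% of the stretch of the path in which the bonds change, and N8-C2 reaches half of its change at 53% of that stretch.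

What is left to see is the product end. There the question is what the two contacts have become in length and in bond order, and where the energy stands relative to the complex from which the path set out. The ring atoms are the same five as at the transition state, C6, N7, N8, C2 and C3. Close to the end of the computed path, 96% into the stretch of the path in which the bonds change, the electronic energy at B3LYP-D3(BJ)/def2-SVP in the gas phase stands at 37.5 kcal/mol below the complex of the two partners; C6-C3 is 1.60 Å long (bond order 0.94), N8-C2 is 1.71 Å long (0.90).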